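In `[BH3-:4][NH3+:1].COC[C:9](c1ccccc1F)=[O:6]>>[BH2:4][NH2:1].COC[C@H:9](c1ccccc1F)[OH:6]`, the carbonyl carbon C9 of the ketone carries a methoxymethyl group, bound through its methylene carbon, and a phenyl ring with fluorine on the ring carbon next to the point of attachment, while O6 is the carbonyl oxygen. As drawn, from left to right, this step is a transfer of two hydrogens from an amine borane to a carbonyl group. The amine borane `[BH3-:4][NH3+:1]` is drawn with a negative formal charge on B4 and a positive formal charge on N1, and these two atoms are bonded to each other. B4 bears three hydrogens, among them H4, and N1 bears three, among them H1. H4 passes from B4 to C9: B4-H4 breaks and H4-C9 forms. H1 passes from N1 to O6: H1-N1 breaks and H1-O6 forms. C9-O6 drops to a single bond. The boron-nitrogen product `[BH2:4][NH2:1]` is drawn uncharged, with two hydrogens on B4 and two on N1. In the alcohol `COC[C@@H:9]([OH:6])c1ccccc1F`, C9 has four different substituents, namely the former H4, the hydroxyl oxygen O6, the methylene carbon and the ring carbon, and it is drawn with a defined configuration. Nothing was optimised in a solvent model: the gas-phase geometries are kept, and the energy in such a model is computed on them as they are; barriers are heights above the separated molecules; barriers are told in electronic energy, at B3LYP-D3(BJ)/def2-SVP. For this step the calculation gives a barrier of 10.5 kcal/mol in a conductor-like polarizable continuum model of acetonitrile and of 11.8 kcal/mol in the SMD (solvation model based on density) continuum model of acetonitrile, and the shift is +1.3 kcal/mol. With 292 steps of this class counted, the shifts centre on a median of +1.4 kcal/mol, with eight of ten inside +1.1 kcal/mol to +1.6 kcal/mol; this step, itself counted, lies within that span. For a further step that belongs to this class, the class's rule gives that step's barrier in the SMD model of acetonitrile as the one in the conductor-like model of acetonitrile plus 1.4 kcal/mol, plus or minus 0.3 kcal/mol, the farthest that the span runs from its median; the margin is on the shift alone, not on how true either model is. Taking this step as the case, 10.5 kcal/mol plus 1.4 kcal/mol is 11.9 kcal/mol, beside 11.8 kcal/mol computed in the SMD model of acetonitrile; the gap, 0.1 kcal/mol, lies inside the margin; without the 1.4 kcal/mol of the rule the gap is 1.3 kcal/mol.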